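Which bonds change in the step `[CH:5]#[N+:2][NH-:6].CNC(=O)[CH:1]=[CH2:8]>>CNC(=O)[C@@H:1]1[NH:6][N:2]=[CH:5][CH2:8]1`, and how high is its barrier? On the alkene, C1 carries the methylamide group and one hydrogen, and C8 is a methylene end. In the other molecule, C5 carries one hydrogen and is triply bonded to N2, the middle atom with the formal positive charge; N6 carries one hydrogen and the formal negative charge. As drawn, from left to right, this step is a 1,3-dipolar cycloaddition of a nitrile imine to an alkene. Two bonds form: C5-C8 joins the carbon end of the dipole to the methylene end of the alkene, and N6-C1 joins its nitrogen end to the carbon bearing the amide. C8-C1 drops to a single bond. C5-N2 drops to a double bond. The product has no formal charges, and C1 is a stereocentre, drawn as one configuration. Barriers are heights above the separated molecules; the level is B3LYP-D3(BJ)/def2-SVP throughout, and the kind of energy is electronic; nothing was optimised in a solvent model: the gas-phase geometries are kept, and the energy in such a model is computed on them as they are. From the gas phase to a conductor-like polarizable continuum model of toluene this step's barrier goes from 2.9 kcal/mol to 3.8 kcal/mol, and the shift is +0.9 kcal/mol. With 217 steps of this class counted, the same change of medium shifts the barrier by +1.2 kcal/mol in the median, and by +0.8 kcal/mol to +1.7 kcal/mol in eight of ten; this step belongs to those counted and lies within that span. For a further step that belongs to this class, the barrier in the conductor-like model of toluene is estimated as the one in the gas phase plus 1.2 kcal/mol; the margin that goes with the estimate is 0.5 kcal/mol, the span's greatest distance from the median; the margin tells how well the one medium's barrier can stand in for the other's, nothing on the continuum model's accuracy. For the step at hand, 2.9 kcal/mol plus 1.2 kcal/mol gives 4.1 kcal/mol; the calculation in the conductor-like model of toluene gives 3.8 kcal/mol; the two lie 0.3 kcal/mol apart, inside the margin; without the 1.2 kcal/mol of the rule the gap is 0.9 kcal/mol.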